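The bonds to be made and broken stand in `CC1(C)[N:8]([CH3:7])[C@@H:5]1C>>CC1(C)[N+:8]([CH2-:7])=[C:5]1C.[H][H]`. H5-H7 forms. C7-H7 breaks, and C5-H5 breaks. The steps of one class all share one pattern of changing bonds between the same elements; in this step a hydrogen-hydrogen bond forms, two carbon-hydrogen bonds break and a carbon-nitrogen single bond becomes a double bond; the members are steps that start from one molecule, taken from two public data sets and computed anew. The sorting looks at the changing bonds and at which of them share an atom, at nothing beyond in the molecule; the members hold up to 7 non-hydrogen atoms. The reactant is an aziridine: a three-membered ring of N8, C5 and a third atom, a carbon that carries two methyl groups. N8 bears a methyl group outside the ring; the carbon of that group is C7, and H7 is one of its three hydrogens. C5 bears a methyl group of its own and a single hydrogen, H5, and it is a stereocentre as drawn. C7 and C5 are both bonded to N8, so H5 and H7 are on carbons that share one neighbour. At the saddle point the reacting atoms form a ring of five atoms: C7, H7, H5, C5 and N8. In the organic product C5-N8 rises to a double bond inside the ring, N8 bears a positive formal charge, C7 is a methylene end with a negative formal charge, and C5 has lost its stereocentre; the other product is dihydrogen. The two barriers are taken from the minimum at the reactant end of the path; one level serves throughout, B3LYP-D3(BJ)/def2-SVP in the gas phase, for geometries and harmonic frequencies too; in this class one molecule passes through the saddle point. No vibration is ever at rest; what all of them keep at absolute zero is the zero-point energy, and its change enters the barrier. A correction of -5.8 kcal/mol leads from this step's barrier of 79.3 kcal/mol in electronic energy to 73.5 kcal/mol with zero-point energy. The class is counted over 40 steps: their median correction is -6.0 kcal/mol, and four in five of them fall between -6.4 kcal/mol and -5.3 kcal/mol; the step told here lies inside that range. To estimate a further step of this class, take 6.0 kcal/mol off its electronic barrier and expect to be within 0.7 kcal/mol, as for at least four in five counted steps. The rule's answer for this step is 73.3 kcal/mol, the calculated barrier 73.5 kcal/mol; they part by 0.2 kcal/mol: inside the margin. B3LYP-D3(BJ)/def2-SVP puts this step's electronic barrier too low: on the same geometries ωB97M-V/def2-TZVP gives 88.3 kcal/mol.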